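What sits on the atoms that have to react? In `CS(=O)(=O)/[CH:4]=[CH:3]/[CH:1]=[CH2:8]` the chain runs C4, C3, C1, C8: the methylsulfonyl group stands on C4, and C8 is a bare methylene end. In `c1cc(C[CH:7]=[O:9])co1` the carbonyl carbon C7 carries one hydrogen and a methylene linker to the furan ring, and O9 carries nothing further.

Which atom then binds to which? The drawing leaves two answers open. The ortho pairing is drawn in `CS(=O)(=O)/[CH:4]=[CH:3]/[CH:1]=[CH2:8].c1cc(C[CH:7]=[O:9])co1>>CS(=O)(=O)[C@H:4]1[CH:3]=[CH:1][CH2:8][O:9][C@@H:7]1Cc1ccoc1`: C4-C7 forms and C8-O9 forms. On that side C3-C1 rises to a double bond, and C4-C3, C1-C8 and C7-O9 drop to single bonds. The meta pairing is drawn in `CS(=O)(=O)/[CH:4]=[CH:3]/[CH:1]=[CH2:8].c1cc(C[CH:7]=[O:9])co1>>CS(=O)(=O)[C@@H:4]1[CH:3]=[CH:1][CH2:8][C@@H:7](Cc2ccoc2)[O:9]1`: C8-C7 forms and C4-O9 forms. Each pairing comes in an exo and an endo form, with the same bonds but a different stereoisomer as product, `CS(=O)(=O)[C@H]1C=CCO[C@@H]1Cc1ccoc1` against `CS(=O)(=O)[C@@H]1C=CCO[C@@H]1Cc1ccoc1` in the ortho case. That makes four paths, and in all four the reacting atoms form a ring of six atoms at the transition state.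

From the structures alone the forecaster reasoned that the sulfonyl group would make C8 the natural target for the oxygen. It reasoned that C4 should bear developing negative charge and should attack C7. The forecaster expected that both meta barriers would sit above both ortho barriers. It thought that the endo approach would press the furylmethyl arm against the sulfonyl group in the ortho pair, so exo should come below endo there. The forecaster guessed that exo would also come slightly below endo in the meta pair.

Unless something else is named, an energy here is an electronic energy at ωB97M-V/def2-TZVP on geometries from B3LYP-D3(BJ)/def2-SVP in the gas phase and a barrier is counted from the separated molecules. The blind forecast that the barriers would rise in the order the exo ortho path, the endo ortho path, the exo meta path and the endo meta path does not hold: in rising order of the barrier in electronic energy above the separated molecules at ωB97M-V/def2-TZVP//B3LYP-D3(BJ)/def2-SVP in the gas phase: the endo ortho path, 20.9 kcal/mol, and the exo ortho path, 21.8 kcal/mol, about the same; the endo meta path, 24.5 kcal/mol; the exo meta path, 25.6 kcal/mol.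

How much weight can the gap inside the ortho pair carry? The barrier in electronic energy above the separated molecules at ωB97M-V/def2-TZVP//B3LYP-D3(BJ)/def2-SVP in the gas phase of the endo ortho path and that of the exo ortho path lie 0.9 kcal/mol apart, which counts as about the same. The endo ortho path and the exo ortho path lie too close to name a winner. And how do the two pairings stand against each other? Taking the endo ortho path as reference, the barrier in electronic energy above the separated molecules at ωB97M-V/def2-TZVP//B3LYP-D3(BJ)/def2-SVP in the gas phase of the endo meta path lies 3.6 kcal/mol above that of the endo ortho path. For the exo meta path, the barrier in electronic energy above the separated molecules at ωB97M-V/def2-TZVP//B3LYP-D3(BJ)/def2-SVP in the gas phase of the endo ortho path lies 4.7 kcal/mol below that of the exo meta path. What does each path deliver relative to its starting molecules? In rising order of the reaction energy in electronic energy between the separate, relaxed molecules of the two sides at ωB97M-V/def2-TZVP//B3LYP-D3(BJ)/def2-SVP in the gas phase: the exo meta path, -31.9 kcal/mol; the exo ortho path, -30.0 kcal/mol, and the endo ortho path, -29.8 kcal/mol, about the same; the endo meta path, -28.0 kcal/mol.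

Next, the transition states themselves. Charges are IAO charges and bond orders are Wiberg bond orders in the IAO basis, at B3LYP-D3(BJ)/def2-SVP. Where on the path does each one stand? The transition state is central in all four paths. How far have the new bonds come? The two forming bonds have made 42% of their change in bond order on average at the transition state of the exo ortho path, and the two forming bonds have made 43% of their change in bond order on average at the transition state of the endo ortho path. On the meta side, the two forming bonds have made 43% of their change in bond order on average at the transition state of the exo meta path, and the two forming bonds have made 42% of their change in bond order on average at the transition state of the endo meta path.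

Does that average hide an imbalance between the two bonds? In rising order of the synchronicity at the transition state: the endo meta path, 0.75; the exo meta path, 0.83; the endo ortho path, 0.97, and the exo ortho path, 0.99, about the same. In the ortho pair, at the transition state of the exo ortho path, C8-O9 and C4-C7 are about equally far along, and C4-C7 and C8-O9 are about equally far along at the transition state of the endo ortho path. C8-C7 is further along than C4-O9 at the transition state of the endo meta path.

Where does the charge sit at the chain ends? The exo ortho path carries -0.42 e on C4 at the transition state of the exo ortho path and -0.09 e on C8. The exo meta path carries -0.28 e on C8 at the transition state of the exo meta path and -0.22 e on C4. The oxygen remains to be asked about. In rising order of the charge on O9 at the transition state: the endo meta path, -0.49 e; the exo meta path, -0.46 e; the endo ortho path, -0.43 e, and the exo ortho path, -0.42 e, about the same.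

Does the charge on O9 go along with the barrier here?

Among the four paths, in four of the five pairs that differ in both, the lower barrier in electronic energy above the separated molecules at ωB97M-V/def2-TZVP//B3LYP-D3(BJ)/def2-SVP in the gas phase goes with the less negative charge on O9 at the transition state, in the other one with the more negative.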